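How high is the barrier to the one step drawn here?

`CCc1ccc(C[c:5]2c[c:12]([C@@H]3S[C@H](CO)[C@@H](O)[C@H](O)[C@H]3O)[c:2]([O:7][C:8](C)(C)[CH:1]=[CH2:4])[cH:9][c:3]2C)cc1>>CCc1ccc(C[C:5]2=[C:3](C)[C@@H:9]([CH2:4][CH:1]=[C:8](C)C)[C:2](=[O:7])[C:12]([C@@H]3S[C@H](CO)[C@@H](O)[C@H](O)[C@H]3O)=C2)cc1`

Begin with the reactant. O7 joins the benzene ring at C2 to C8, a carbon bearing two methyl groups and the alkene C1=C4, which has a methylene at C4. The ring neighbours of C2 are C9, which bears a hydrogen, and C12, which bears the sulfur-containing sugar ring. Next to C9 stands C3 with its methyl group, and C5 carries the benzyl group with its ethyl substituent.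

In kind, the step is a Claisen rearrangement of an allyl aryl ether.

Comparing the two drawings, C4-C9 forms and C8-O7 breaks. In the product, O7-C2 becomes a double bond and C2 sits in a ring ketone. C1-C8 becomes double, while C4-C1 becomes a single bond. Within the ring, C2-C9, C9-C3 and C2-C12 drop to single bonds, and C3-C5 turns into a double bond. C9 now holds both its hydrogen and the new chain.

That leaves open questions. How long are the forming and breaking bonds at the transition state? How much bonding do they hold there? And what has happened to the bonds around them?

The bond to oxygen begins with C8-O7 measuring 1.46 Å at the reactant end of the path. The saddle point shows C4-C9 at 2.16 Å and C8-O7 at 2.15 Å at the saddle. The new bond in the product has C4-C9 at 1.56 Å at the product end.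

A word on the scale: GFN2-xTB provided the bond orders, of Wiberg's kind. The two atom pairs that matter here have a C4-C9 bond order of 0.34 at the saddle and a C8-O7 bond order of 0.24.

What about the carbon bearing the oxygen? Around C2 the structure has an O7-C2 bond order of 1.41, a C2-C9 bond order of 1.18 and a C2-C12 bond order of 1.19.

And the three-carbon chain? It has a C1-C8 bond order of 1.41 and a C4-C1 bond order of 1.48.

On the other side of C9, the ring has a C9-C3 bond order of 1.26 and a C3-C5 bond order of 1.49.

Now the energy. Behind energies and structures stands the neural network potential OrbMol v2. For every figure that comes next, numbers mean gas-phase electronic energy, counted from the minimum at the start of the path, if nothing else is said.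

The calculation finds a barrier of 31.8 kcal/mol. The barrier belongs to a single initial conformer.

Where does the step finish? Its balance is a reaction energy that comes to 1.4 kcal/mol between the path's two minima. The potential stands in for ωB97M-V/def2-TZVPD. A shift fitted to DFT on steps of this kind lowered the energy of the saddle point by three tenths of a kcal/mol.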